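Question: what does exchanging the methyl group on the carbonyl carbon for an amino group do to the four-membered ring closure between a carbonyl compound and an alkene?

The two reactions are `C[CH:1]=[O:7].C[C:8](C)=[CH2:5]>>C[CH:1]1[O:7][C:8](C)(C)[CH2:5]1` and `C[C:8](C)=[CH2:5].N[CH:1]=[O:7]>>C[C:8]1(C)[O:7][CH:1](N)[CH2:5]1`. The alkene is `[CH2:5]=[C:8](C)C` in both. Its C8 bears two methyl groups, and its C5 is a methylene end. The carbonyl partner is `C[CH:1]=[O:7]` in the methyl member and `N[CH:1]=[O:7]` in the amino member. The varied group sits directly on C1, an atom that receives a new bond, and one atom away from O7. Between reactants and product, C5-C1 forms and C8-O7 forms. The reacting atoms make a ring of four, and the product is one molecule, `CC1CC(C)(C)O1` or `CC1(C)CC(N)O1`.

From the structures alone, the forecaster reasoned that the methylene end of the alkene would act as the nucleophilic end toward the carbonyl carbon. It reasoned that a methyl group should change the carbonyl only mildly. The forecaster argued that an amino lone pair would delocalise into the carbonyl and should stabilise that reactant. It reasoned that the same delocalisation would make the carbonyl carbon a poorer acceptor and that it would be given up on ring closure. The forecaster judged that any help from extra electron density on the oxygen should weigh little. It therefore expected the methyl member to have the lower barrier, and it guessed a size for the gap between the two barriers.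

For the energies a convention is needed: barriers are counted from the separate reactants, each as the data set optimised it on its own; unless something else is named they are given in electronic energy, in the gas phase, at B3LYP-D3/TZVP. The energies are the RGD1 data set's own, at B3LYP-D3/TZVP; the set assigned each saddle point to its reaction with a trained classifier and reports no path followed from any of them at a DFT level; bond orders and charges are ours, at B3LYP-D3(BJ)/def2-SVP on the data set's geometries. According to the calculation, the barrier in electronic energy at B3LYP-D3/TZVP in the gas phase (above the separate reactants, each as the data set optimised it on its own) of the amino member lies 6.5 kcal/mol above that of the methyl member. On which member it is: the blind forecast that the methyl member would have the lower barrier holds: the barrier in electronic energy at B3LYP-D3/TZVP in the gas phase (above the separate reactants, each as the data set optimised it on its own) for the amino member, 53.9 kcal/mol, is higher than that for the methyl member, 47.4 kcal/mol. On the size of the gap: the blind forecast of 5.0 kcal/mol for the gap by which the methyl member would lie below the other, both barriers taken in electronic energy at B3LYP-D3/TZVP in the gas phase (above the separate reactants, each as the data set optimised it on its own), came out 1.5 kcal/mol too small, which counts as a hit.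

Now the two saddle points. For what follows, by bond order is meant the Wiberg bond order in the IAO basis, by charge the IAO charge, at B3LYP-D3(BJ)/def2-SVP on the data set's geometries. The group stands on C1. The calculation finds that the charge on C1 at the transition state of the amino member, 0.31 e, is more positive than that at the transition state of the methyl member, 0.22 e. The neighbour of C1 in the carbonyl is O7, and here the charge on O7 at the transition state of the amino member, -0.61 e, is more positive than that at the transition state of the methyl member, -0.64 e. On the alkene side, the calculation gives a charge of 0.28 e on C8 at the transition state of the methyl member and a charge of 0.26 e on C8 at the transition state of the amino member.

Next, how far the two forming bonds have changed. In the calculation, the mean share of their change in bond order that the two forming bonds have made at the transition state of the amino member, 43%, is smaller than that at the transition state of the methyl member, 51%. Within one member, at the transition state of the methyl member, C5-C1 is further along than C8-O7. On how evenly the bonds change, the synchronicity at the transition state of the methyl member, 0.65, is smaller than that at the transition state of the amino member, 0.84. On the position of the saddle point, the transition state is central in both members. For the two sides of the step the calculation finds that the reaction energy in electronic energy at B3LYP-D3/TZVP in the gas phase (between the molecules of the two sides, each as the data set optimised it on its own) for the methyl member, -4.7 kcal/mol, is lower than that for the amino member, 8.9 kcal/mol.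

There remains C5, the atom that bonds to C1, where the charge on C5 at the transition state of the amino member, -0.44 e, is more negative than that at the transition state of the methyl member, -0.34 e. Which charge on C5 goes with which barrier in this pair?

In this pair the lower barrier in electronic energy at B3LYP-D3/TZVP in the gas phase goes with the less negative charge on C5 at the transition state.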